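Start with the reaction as drawn: `Br[C:9]([CH:3]=[CH2:2])=[CH2:6].c1ccc(CC[CH:4]=[O:8])cc1>>Br[C:9]1=[CH:3][CH2:2][O:8][C@H:4](CCc2ccccc2)[CH2:6]1`. The diene `[CH2:2]=[CH:3][C:9](=[CH2:6])Br` carries its bromine on C9, an inner carbon of the chain, bonded to C6 on one side and C3 on the other. C2 and C6 are the two open ends, and neither holds a substituent. The aldehyde brings C4 and O8. C6-C4 forms and C2-O8 forms, so a ring of six atoms closes: C2, C3, C9, C6, C4 and O8. In the drawing C9-C3 rises to a double bond, while C6-C9, C3-C2 and C4-O8 each drops to a single bond.

The diene is the same in both reactions. The one change sits in the chain on C4, away from every atom that gains or loses a bond. In the benzyl member, `[O:8]=[CH:4]CCc1ccccc1`, that chain runs through two methylene groups to a phenyl ring. In the 3-nitrophenyl member, `[O:8]=[CH:4]Cc1cccc([N+](=O)[O-])c1`, a single methylene links C4 to a ring with a nitro group at the meta position.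

The forecaster argued that anything polarizing the carbonyl would lower the barrier. It reasoned that the distant phenyl ring of the benzyl member would have negligible influence on the carbonyl. The forecaster reasoned that the nitro group would pull density out of the ring and the ring out of the methylene. That drain should leave C4 more electrophilic and O8 a better acceptor. The forecaster concluded that the 3-nitrophenyl member should have the lower barrier. It also guessed how wide the gap would be.

The level is ωB97M-V/def2-TZVP//B3LYP-D3(BJ)/def2-SVP in the gas phase, the energies are given in electronic energy and a barrier is counted from the separated molecules, unless something else is named. The members are compared by their exo transition states, and the endo ones are left out. The blind forecast that the 3-nitrophenyl member would have the lower barrier holds: the barrier in electronic energy above the separated molecules at ωB97M-V/def2-TZVP//B3LYP-D3(BJ)/def2-SVP in the gas phase for the benzyl member, 26.9 kcal/mol, is higher than that for the 3-nitrophenyl member, 23.1 kcal/mol. On the size of the gap, the blind forecast of 1.5 kcal/mol for the gap by which the 3-nitrophenyl member would lie below the other, both barriers taken in electronic energy above the separated molecules at ωB97M-V/def2-TZVP//B3LYP-D3(BJ)/def2-SVP in the gas phase, came out 2.3 kcal/mol too small.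

The barrier in electronic energy above the separated molecules at ωB97M-V/def2-TZVP//B3LYP-D3(BJ)/def2-SVP in the gas phase of the 3-nitrophenyl member lies 3.8 kcal/mol below that of the benzyl member.

Now the two transition states. The varied chain stands on C4. The next bond to ask about is C6-C4, then C2-O8. By bond order is meant the Wiberg bond order in the IAO basis, by charge the IAO charge, at B3LYP-D3(BJ)/def2-SVP. At the transition state of the 3-nitrophenyl member, C6-C4 is further along than C2-O8.

How evenly do the two forming bonds move in each member? The synchronicity at the transition state of the benzyl member, 0.88, is larger than that at the transition state of the 3-nitrophenyl member, 0.81.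

And the atoms that carry the new bonds? The two members are about the same in the mean share of their change in bond order that the two forming bonds have made, the charge on C6, the charge on C2, the charge on C4 and the charge on O8, all at the transition state.

Where do the saddle points stand on the path? The transition state is central in both members.

And where does the step end? In the calculation, the reaction energy in electronic energy between the separate, relaxed molecules of the two sides at ωB97M-V/def2-TZVP//B3LYP-D3(BJ)/def2-SVP in the gas phase for the benzyl member, -30.0 kcal/mol, and that for the 3-nitrophenyl member, -30.4 kcal/mol, are about the same.

For a second reading of the same pair, the barrier in electronic energy above the separated molecules at B3LYP-D3(BJ)/def2-SVP in the gas phase for the 3-nitrophenyl member, 17.1 kcal/mol, is lower than that for the benzyl member, 21.2 kcal/mol.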